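Every bond in this molecule stays in place on both sides of the step, and that is where your question about how its two ring systems get past each other begins: `c1[cH:6][c:5](ccc1O)-[c:11]1[n:9]o[c:7]([O:3]C)[c:8]1-[c:4]1[o:2]c2c(c([c:1]1[OH:10])=O)cccc2`

The moving part is C8-C4, the bond from the five-membered isoxazole ring to the six-membered ring that holds C1 and O2, itself fused to a benzene ring. The motion is the passage of two linked aromatic rings through a common plane. Of the four atoms beside the axis, C7 bears a methoxy group, C11 bears an aryl ring, C1 bears a hydroxy group and O2 is bare. Both energies and geometries were produced by the neural network potential OrbMol v2.

A forecaster saw only the drawing and the motion. The forecaster took the hydroxyl hydrogen on O10 to stay turned toward the neighbouring carbonyl oxygen, which left the lone pairs of O10 facing the isoxazole. Conjugation across the bond seemed too weak to hold the rings flat, given an aryl ring on C11 that sat badly beside O10 and a methoxy oxygen O3 that repelled whichever oxygen it faced. That pointed to a strongly twisted start, kept from a fully perpendicular one by the wide outer angles of the five-membered ring and by some surviving conjugation. In the flat form the aryl ring had to press against O10, but the forecaster let it turn roughly perpendicular to its own ring, let the bond angles splay, and let the methoxy group lean away from O2. This relief looked only partial, as O3 and O2 still repelled each other and O10 sat tight against the ipso carbon of the aryl ring. The forecaster settled on a moderate barrier, softened by the five-membered geometry.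

Here is what the calculation found. The potential mimics ωB97M-V/def2-TZVPD. Follow the turn along its path. In the form it leaves the twist about C8-C4 is about 55°, at the saddle point 0°, in the form it reaches about 55°. The torsion C7-C8-C4-C1 is 180° in the transition state. At the transition state C7 faces O2 and C11 faces C1. A second flat form, C7 beside C1, was left out. At the transition state, where C7 meets O2, O3···O2 is down to 2.65 Å. Where C11 passes C1, C5···O10 closes to 2.81 Å in the transition structure. Now the framework around the axis. The angle C8-C4-C1 passes from 125° in the form it leaves to 130° in the transition structure and to 125° in the form it reaches. C8-C4 is 1.46 Å at all three points. C11-C5 turns as well on the way.

Energy comes next. Gas-phase electronic energy is meant, measured from the first minimum, except where stated. The whole passage takes a barrier of 5.7 kcal/mol in electronic energy. The barrier rests on a single initial conformer. The same passage comes to 6.5 kcal/mol as the free energy of activation at 298 K (low modes treated after Grimme). End minus start is 0.1 kcal/mol in electronic energy, too little to call one the lower. In free energy at 298 K, the end minus the start is 0.1 kcal/mol.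

Last, the verdicts. On the barrier in electronic energy the forecaster named 9.0 kcal/mol, which is 3.3 kcal/mol too high. The guess of 55° for the twist at the start met the computed value.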